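Which groups sit at the reacting atoms of `[CH:2]#[N+:3][O-:5].[CH2:4]=[O:1]>>[CH:2]1=[N:3][O:5][CH2:4][O:1]1`? Hydrogen and nothing else: C2 carries one hydrogen, and C4 carries two. C2 has N3 as its neighbour, and N3 carries O5. C4 has O1 as its neighbour.

The step drawn here, read from left to right, is a 1,3-dipolar cycloaddition of a nitrile oxide to a carbonyl group.

What are the two molecules on the left? `[CH:2]#[N+:3][O-:5]` is a nitrile oxide, with a formal positive charge on N3 and a formal negative charge on O5. `C=O` is formaldehyde.

What stands on the right? `[CH:2]1=[N:3][O:5][CH2:4][O:1]1` is one neutral five-membered ring, with the atoms in the order C2, N3, O5, C4, O1.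

Which bonds are new? Two bonds form: C2-O1 and O5-C4.

Which bonds are gone? The drawing breaks no bond between any pair of atoms. C2-N3 is triple on the left and double on the right, and O1-C4 drops to a single bond.

Reaction energies are differences between the separate, relaxed molecules of the two sides; only the level of the energy changes: the geometries are those of B3LYP-D3(BJ)/def2-SVP; the comparison is of electronic energies in the gas phase.

From M06-2X/def2-TZVP to ωB97M-V/def2-TZVP this step's reaction energy goes from -41.6 kcal/mol to -41.9 kcal/mol: the reaction energy shifts by -0.3 kcal/mol.

In this class, with 73 steps counted, the median shift is -2.1 kcal/mol, with eight of ten between -2.7 kcal/mol and -1.2 kcal/mol; this step is among those counted and lies over that span.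

With a further step of this class in hand, the estimate of the reaction energy at ωB97M-V/def2-TZVP is the value at M06-2X/def2-TZVP less 2.1 kcal/mol, allowing 0.9 kcal/mol, as far as that span reaches from the median; the margin tells how well the one level can stand in for the other in this class, not how accurate either is.

For this step the rule yields -41.6 kcal/mol less 2.1 kcal/mol, that is -43.7 kcal/mol, where ωB97M-V/def2-TZVP gives -41.9 kcal/mol; the difference, 1.8 kcal/mol, is outside the margin.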